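The reaction as drawn is `C[Si](C)(C)Oc1ccc[n:9][c:4]1[N:5]=[N+:7]=[N-:2]>>C[Si](C)(C)Oc1ccc[n:9]2[c:4]1[n:5][n:7][n:2]2`. As drawn, from left to right, this step is an azide-tetrazole ring closure.

The reactant is a pyridine with two neighbouring groups on its ring. An azide group stands on C4, the ring carbon bonded to the ring nitrogen N9. On the other side of C4, the next ring carbon carries the oxygen of a trimethylsilyl ether, with three methyl groups on its silicon. The azide is a chain of three nitrogens: N5 is bonded to C4, N7 in the middle bears the formal plus charge, and N2 at the end bears the formal minus charge. N9 has no group of its own and is bonded to two ring carbons, one of them C4. The new bond is N9-N2, which forms between the end of the azide chain and the ring nitrogen. C4-N5, single in the reactant, gains double-bond character. The product has a five-membered ring of four nitrogens and one carbon, sharing two atoms with the six-membered ring, and it is drawn with no formal charges.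

A solvent model enters by single points alone, on the geometries optimised in the gas phase; the level is B3LYP-D3(BJ)/def2-SVP throughout, and the kind of energy is electronic; as its zero a barrier has the reactant at its lowest located minimum. This step's barrier stands at 18.0 kcal/mol in the gas phase and at 18.3 kcal/mol in a conductor-like polarizable continuum model of toluene, a shift of +0.3 kcal/mol with the change of medium. Among the steps counted for the class, 414 in all, this change of medium moves the barrier by -0.6 kcal/mol in the median; -0.9 kcal/mol to -0.2 kcal/mol covers eight of ten steps; this step, itself counted, lies above that span. When a further step of the class is taken up, its barrier in the gas phase less 0.6 kcal/mol stands for the one in the conductor-like model of toluene; the margin on that is 0.4 kcal/mol, the farthest that the span runs from its median; such a margin leaves the continuum model's own error aside; the margin of this class is larger than half of its median shift (0.4 kcal/mol against 0.6 kcal/mol): in eight of ten counted steps the barrier shifts the same way, by -0.9 kcal/mol at one end and -0.2 kcal/mol at the other. For the step at hand, 18.0 kcal/mol less 0.6 kcal/mol gives 17.4 kcal/mol; the calculation in the conductor-like model of toluene gives 18.3 kcal/mol, so that 0.9 kcal/mol lies between the two, outside the margin; had nothing been taken off, only 0.3 kcal/mol would lie between the two: this step is served better without the rule.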